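Question: how does the open chain `C/[N:1]=[C:2](\C)[C:4](O)=[O:3]` close to the ring `C[n:1]1[o:3][c:4](O)[c:2]1C`, where on the path does the transition state lie, and how high is the barrier?

Start with the groups as drawn. N1 carries a methyl group and is double-bonded to C2. C2 carries a second methyl group and is joined to C4, the carbon of the carboxylic acid group. C4 bears a hydroxyl group and the carbonyl oxygen O3. The four reacting atoms thus make a chain that runs N1, C2, C4, O3, with a double bond at each end. In the product N1 and O3 are joined, so a ring of four atoms is drawn. N1-O3 forms. C2-N1 drops to a single bond, C4-O3 drops to a single bond, and C4-C2 rises to a double bond. Both methyl groups and the hydroxyl group keep their places.

What would one expect from these structures alone? The forecaster reasoned that the small ring with its weak nitrogen-oxygen link should lie well above the open, conjugated chain in energy. The forecaster inferred from this that the transition state would look like the product, with the two ends of the chain already close to each other. It reasoned further that the closure would be a single motion through one saddle point, with no intermediate on the way. For the height of the barrier, the forecaster thought that a closure paying this price should still be passable at a moderate cost.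

Now the path itself, from the reactant end to the product end. Two conventions are needed for it. On energies, unless something else is named, an energy here is an electronic energy at B3LYP-D3(BJ)/def2-SVP in the gas phase, and a barrier is counted from the minimum at the reactant end of the path. On bonding, the bond orders are of Wiberg's kind, in the IAO basis.

The thing to watch in the molecule is the gap between the nitrogen and the carbonyl oxygen, and the place to look at it is close to the top of the profile: 52% into the stretch of the path in which the bonds change, the electronic energy at B3LYP-D3(BJ)/def2-SVP in the gas phase stands at 85.4 kcal/mol above the minimum at the reactant end of the path; N1-O3 is 1.85 Å long (bond order 0.60). Where is the saddle point relative to this? In the calculation, the transition state lies at 55% of the stretch of the path in which the bonds change. Concerning its position, the blind forecast that the transition state would be late holds: judged by how far the bond changes have come, the transition state is late.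

Next, look at the same pair of atoms at the product end of the stretch, where the ring is closed as drawn: 98% into the stretch of the path in which the bonds change, the electronic energy at B3LYP-D3(BJ)/def2-SVP in the gas phase stands at 78.0 kcal/mol above the minimum at the reactant end of the path; N1-O3 is 1.58 Å long (bond order 0.88). The blind forecast that the path would run in one stage holds: along the path the bonds change in one stage.

How high is the top? The path's own level yields a barrier in electronic energy above the minimum at the reactant end of the path at B3LYP-D3(BJ)/def2-SVP in the gas phase that comes to 85.5 kcal/mol. A single-point energy on the same geometries gives a barrier in electronic energy above the minimum at the reactant end of the path at ωB97M-V/def2-TZVP//B3LYP-D3(BJ)/def2-SVP in the gas phase that comes to 86.7 kcal/mol. As to the height, the blind forecast of 43.0 kcal/mol for the barrier in electronic energy above the minimum at the reactant end of the path at B3LYP-D3(BJ)/def2-SVP in the gas phase was 42.5 kcal/mol too low.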